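`C[B:4](C)[C@@H:9]1[CH:7]=[CH:3][CH:8]=[C:2]1C(F)(F)F>>C[B:4](C)[C@H:7]1[CH:9]=[C:2](C(F)(F)F)[CH:8]=[CH:3]1`

`C[B:4](C)[C@H:9]1[CH:7]=[CH:3][CH:8]=[C:2]1Br>>C[B:4](C)[C@@H:7]1[CH:9]=[C:2](Br)[CH:8]=[CH:3]1`

Read from left to right, both reactions drawn here are of one class: each is a [1,5]-sigmatropic shift of a boryl group around a cyclopentadiene ring.

Single change between the two structures: the trifluoromethyl member has a trifluoromethyl group on C2, and the bromo member has a bromine atom on that carbon. The rest I can note once for both. Each reactant is a cyclopentadiene: a ring of five carbons, four of them in two double bonds, the fifth a saturated carbon holding one hydrogen and a dimethylboryl group. Going by the labels, C9 is that saturated carbon, bonded to boron B4 and to its ring neighbours C7 and C2. The ring then runs on from C7 through C3 and C8 to C2. In the reaction, B4-C7 forms and B4-C9 breaks. In the ring, C9-C2 rises to a double bond and C3-C8 rises to a double bond, while C7-C3 drops to a single bond and C8-C2 drops to a single bond. The changed group stays on C2, which has no bond to boron on either side of the arrow. C2 is next to C9, the carbon that loses boron, and two bonds from C7, the carbon that takes it up. Each product is again a cyclopentadiene, now with the dimethylboryl group on saturated C7 and an isomer of its reactant.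

The geometries come from the gas phase for both media; all barriers here are electronic energies from one level, B3LYP-D3(BJ)/def2-SVP; the two barriers have the same kind of zero: the reactant at its lowest located minimum; a gap is called only where it is larger than 1.0 kcal/mol.

In the gas phase, the trifluoromethyl member has a barrier of 6.6 kcal/mol and the bromo member one of 4.7 kcal/mol: the bromo member has the lower barrier, by 1.9 kcal/mol.

In a conductor-like polarizable continuum model of acetonitrile the barrier is 6.5 kcal/mol for the trifluoromethyl member and 4.8 kcal/mol for the bromo member, a gap of 1.7 kcal/mol with the bromo member as the lower.

The barriers move by -0.1 kcal/mol for the trifluoromethyl member and by +0.1 kcal/mol for the bromo member between the gas phase and the conductor-like model of acetonitrile: the gap (the bromo member's barrier less the trifluoromethyl member's) goes from -1.9 kcal/mol to -1.7 kcal/mol and so moves by 0.2 kcal/mol.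

Over 71 counted pairs, made of 53 reactions of this class, barriers move by 0.1 kcal/mol in the median, gaps by 0.2 kcal/mol, each taken without its sign; in eight of ten pairs the gap moves by 0.9 kcal/mol at most; counted over the 45 pairs whose gap is called in the gas phase: the same order in the conductor-like model of acetonitrile in 30, the other order in none, too close to call in 15; the count takes in this pair too.

Where a further pair of the class comes in, the estimate of the gap in the conductor-like model of acetonitrile is the gap in the gas phase, to within 0.9 kcal/mol in eight cases of ten; a barrier's own median move, 0.1 kcal/mol, does not exceed a gap's 0.2 kcal/mol; these numbers are on the change of medium alone, not on how true the continuum model is.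

With 0.2 kcal/mol, the move of this pair's gap lies within the allowance of 0.9 kcal/mol; the bromo member has the lower barrier in the gas phase and in the conductor-like model of acetonitrile alike: the order holds.

How often such an estimate holds was counted on some computed cases of the class; for further cases it may hold less often.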